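`C[C:3](Br)=[CH2:2].CC(C)[C:7](=[O:10])[O:4][OH:8]>>C[C@:3]1(Br)[CH2:2][O:8]1.CC(C)[C:7]([OH:10])=[O:4]`

`C[C:3](Br)=[CH2:2].Fc1cc(F)cc([C:7](=[O:10])[O:4][OH:8])c1>>C[C@:3]1(Br)[CH2:2][O:8]1.Fc1cc(F)cc([C:7]([OH:10])=[O:4])c1`

Read from left to right, both reactions drawn here are of one class: each is an epoxidation of an alkene by a peracid (the Prilezhaev reaction).

Unchanged between the isopropyl member and the 3,5-difluorophenyl member: the alkene and the peroxy end of the peracid. The alkene carries a methyl group and a bromine on C3, and C2 is its methylene end, joined to C3 by the double bond. In the peracid, C7 bears the carbonyl oxygen O10 and also O4, which is bonded to O8, which in turn carries H8.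

O8 is the oxygen handed over to the alkene: C2-O8 and C3-O8 form, and O8-O4 breaks. H8 changes partner: O8-H8 breaks and H8-O10 forms. C2-C3 drops to a single bond. On the peracid side, C7-O10 drops to a single bond and O4-C7 rises to a double bond.

The one thing changed is the group on C7. In the isopropyl member it is an isopropyl group, attached through its methine carbon; in the 3,5-difluorophenyl member it is a phenyl ring with a fluorine at both meta positions. C7 stands in none of the bonds that form or break, but it sits right next to O4 and O10, which do. O8 lies two bonds from C7.

One product is a bromo epoxide, a three-membered ring of two carbons and one oxygen, with the methyl group and the bromine on one ring carbon. It is identical for both members. The other product is a carboxylic acid that keeps the varied group.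

Every barrier below is an electronic energy in the gas phase; each structure is the one optimised at B3LYP-D3(BJ)/def2-SVP, whatever the level of its energy; a barrier means, for both members, the height above the separated molecules; at 1.0 kcal/mol or less a gap counts as too close to call.

At M06-2X/def2-TZVP the barrier is 30.8 kcal/mol for the isopropyl member and 28.0 kcal/mol for the 3,5-difluorophenyl member; the gap is 2.8 kcal/mol, and the lower barrier is the 3,5-difluorophenyl member's.

At ωB97M-V/def2-TZVP, the isopropyl member has a barrier of 27.5 kcal/mol and the 3,5-difluorophenyl member one of 24.4 kcal/mol; between the two lies a gap of 3.1 kcal/mol, the 3,5-difluorophenyl member being the lower.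

The change from M06-2X/def2-TZVP to ωB97M-V/def2-TZVP moves the isopropyl member's barrier by -3.3 kcal/mol and the 3,5-difluorophenyl member's by -3.6 kcal/mol; the 3,5-difluorophenyl member's barrier less the isopropyl member's makes a gap of -2.8 kcal/mol before the change and of -3.1 kcal/mol after, a move of 0.3 kcal/mol.

Among 570 counted pairs that 412 reactions of the class form, barriers move by 4.1 kcal/mol in the median, gaps by 0.2 kcal/mol, each taken without its sign; in eight of ten pairs the gap moves by 0.5 kcal/mol at most; where the gap is called at M06-2X/def2-TZVP, in 443 pairs, the order holds at ωB97M-V/def2-TZVP in 422, turns in none and is too close to call in 21; this pair is one of those counted.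

With a further pair of the class in view, the gap at M06-2X/def2-TZVP stands for the gap at ωB97M-V/def2-TZVP, give or take 0.5 kcal/mol in eight cases of ten; against a gap's 0.2 kcal/mol, a barrier's own median move is 4.1 kcal/mol: twice as much or more; none of these numbers says how accurate either level is.

The gap of this pair moves by 0.3 kcal/mol, which lies within the 0.5 kcal/mol of eight in ten; and the order stands: the lower barrier is the 3,5-difluorophenyl member's at M06-2X/def2-TZVP and at ωB97M-V/def2-TZVP.

How often such an estimate holds was counted on some computed cases of the class; for further cases it may hold less often.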